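Two bonds have to be made and one broken in `CC[C:9](CC)=[O+:6][O-:5].[NH3:2]>>CC[C:9](CC)([O:6][OH:5])[NH2:2]`: C9-N2 forms, O5-H2 forms, N2-H2 breaks. As drawn, from left to right, this step is an addition of an N-H bond across a carbonyl oxide.

Take nothing on trust and read the drawing atom by atom. C9 carries two ethyl groups and a double bond to O6. O6 carries a positive formal charge and is bonded to O5, which carries a negative formal charge and has no other neighbour. The second partner is ammonia, with N2 bonded to H2 and to two further hydrogens. H2 is the hydrogen that moves: it sits on N2 on the left and on O5 on the right. In the product C9 has four neighbours, namely the two ethyl groups, O6 and N2, and N2 keeps two hydrogens. C9-O6 drops to a single bond, and the product bears no formal charges. How these changes are spaced along the path, and what they cost, is for the calculation to say.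

What follows is electronic energy at B3LYP-D3(BJ)/def2-SVP in the gas phase, with each barrier counted from the complex of the two partners, wherever nothing else is named. Charges are IAO charges and bond orders are Wiberg bond orders in the IAO basis.

How far does N2 stand from C9, and H2 from O5? The point at 3% of the stretch of the path in which the bonds change has an electronic energy at B3LYP-D3(BJ)/def2-SVP in the gas phase of 3.2 kcal/mol above the complex of the two partners, with 2.36 Å for C9-N2 (bond order 0.13), 1.99 Å for O5-H2 (0.07), 1.03 Å for N2-H2 (0.86).

Where on the path is the transition state? The transition state lies at 38% of the stretch of the path in which the bonds change.

How high is the barrier at that point? The calculation gives a barrier that comes to 5.8 kcal/mol in electronic energy above the complex of the two partners at B3LYP-D3(BJ)/def2-SVP in the gas phase. Beside it stands a barrier that comes to 6.3 kcal/mol in electronic energy above the complex of the two partners at ωB97M-V/def2-TZVP//B3LYP-D3(BJ)/def2-SVP in the gas phase.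

How far have the bond changes come there? Judged by how far the bond changes have come at the transition state, 21% on average (under 40% early, over 60% late), the transition state is early; the per cent of the stretch says where it lies on the way, which is another measure. The path runs in one stage.

Do O5-H2 and N2-H2 change one after the other, or together? Along the path O5-H2 and N2-H2 change together.

Where exactly does each of the two pass its midpoint? O5-H2 reaches half of its change at 67% of the stretch of the path in which the bonds change, and N2-H2 reaches half of its change at 68% of that stretch.

And C9-N2? C9-N2 reaches half of its change at 49% of that stretch.

How do C9-N2 and N2-H2 compare at the transition state? C9-N2 is further along than N2-H2 at the transition state.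

What remains of N2-H2 on the far side of the transition state, and what stands of O5-H2? The point at 96% of the stretch of the path in which the bonds change has an electronic energy at B3LYP-D3(BJ)/def2-SVP in the gas phase of 27.9 kcal/mol below the complex of the two partners, with 1.51 Å for C9-N2 (bond order 0.97), 0.99 Å for O5-H2 (0.74), 1.74 Å for N2-H2 (0.14).

The point at 96% of that stretch is not the path's end: its energy stands 3.7 kcal/mol above the minimum at the product end of the path. The step as a whole has a reaction energy that comes to -31.6 kcal/mol in electronic energy between the minima at the two ends of the path at B3LYP-D3(BJ)/def2-SVP in the gas phase.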